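Problem. An acetylated aminoguanidine gives up carbon monoxide while its methyl group ends up on a nitrogen: `N/[N:6]=[C:7](\N)[NH:5][C:9](=[O:3])[CH3:8]>>[O+:3]#[C-:9].[H]/[N:5]=[C:7](\N)[N:6](N)[CH3:8]`. For the convention, energies are given in electronic energy at B3LYP-D3/TZVP in the gas phase, unless something else is named, and a barrier is counted from the reactant as the data set optimised it on its own. The saddle point and the energies, at B3LYP-D3/TZVP, come from the RGD1 data set, which assigned the saddle point to this reaction with a trained classifier and reports no path followed from it at a DFT level; ours, on the data set's geometries, are the bond orders and charges, at B3LYP-D3(BJ)/def2-SVP. How high is the barrier of this step, and what is its reaction energy?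

Solution. Begin with the drawn structures. In the reactant the carbonyl carbon C9 carries the oxygen O3, the methyl carbon C8 and the nitrogen N5. N5 is bonded to C7, and C7 is drawn with a double bond to N6. On the product side C9 and O3 make up carbon monoxide, a molecule of its own, and the methyl group is attached to N6. Three bonds are therefore made or unmade: C8-N6 forms, C8-C9 breaks and N5-C9 breaks. In the drawings the double bond of the amidine unit changes place as well: C7-N6 drops to a single bond, and N5-C7 rises to a double bond. In the departing carbon monoxide, C9-O3 rises from a double to a triple bond. The reacting atoms C9, N5, C7, N6 and C8 form a ring of five atoms at the transition state.

How high should such a barrier be? The forecaster reasoned that a methyl group is a poor migrating group, since it has neither a lone pair nor a pi system to support a bridged arrangement. It reasoned that breaking the amide bond would give up the stabilisation of the acyl amide, and that C9 would have to rehybridise toward carbon monoxide. The forecaster thought that the lone pair on N6 and the conjugated amidine framework would help somewhat. In the forecaster's view the stability of carbon monoxide would do little for the saddle point. The forecaster concluded that the barrier should be very high.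

The calculation gives a barrier in electronic energy at B3LYP-D3/TZVP in the gas phase (above the reactant as the data set optimised it on its own) that comes to 100.2 kcal/mol. On the barrier: the blind forecast of 80.0 kcal/mol for the barrier in electronic energy at B3LYP-D3/TZVP in the gas phase (above the reactant as the data set optimised it on its own) lies 20.2 kcal/mol under the calculated value. For the balance of the two sides the calculation gives a reaction energy in electronic energy at B3LYP-D3/TZVP in the gas phase (between the molecules of the two sides, each as the data set optimised it on its own) that comes to 32.0 kcal/mol. The way back, from carbon monoxide and the methylated aminoguanidine, has a reverse barrier of 68.2 kcal/mol in electronic energy at B3LYP-D3/TZVP in the gas phase (above the separate products, each as the data set optimised it on its own).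

What does the saddle point look like? The forecaster expected the methyl group to be largely detached from C9 before it could reach N6, so that C8-C9 should be well stretched. The forecaster judged the amide bond N5-C9 to be stiffer and shorter in the reactant, and it expected this bond to be less advanced, though clearly lengthened.

The calculated geometry has C8-N6 at 1.98 Å and C8-C9 at 2.38 Å and N5-C9 at 1.49 Å at the transition state. On the bond from the methyl carbon to the carbonyl carbon: the forecast of 2.20 Å for C8-C9 is 0.18 Å shorter than the calculated value. On the amide bond: the forecast of 1.80 Å for N5-C9 is 0.31 Å longer than the calculated value.

Lengths alone do not say what remains of a bond, and bond orders help here; the bond orders are of Wiberg's kind, in the IAO basis and the charges are IAO charges, at B3LYP-D3(BJ)/def2-SVP on the data set's geometries. On the two breaking bonds: the bond order of C8-C9 at the transition state, 0.36, is smaller than that of N5-C9, 0.94. As shares of the whole change, C8-C9 has made 63% of its change in bond order at the transition state, and N5-C9 has made 18% of its change in bond order. The new bond to nitrogen appears as C8-N6 with a bond order of 0.48, and at the transition state, N5-C9 is less advanced than C8-N6. Within the amidine unit the calculation finds C7-N6 with a bond order of 1.41 at the transition state and N5-C7 with a bond order of 1.24. For the carbonyl group it finds C9-O3 with a bond order of 1.92. On where the saddle point stands between the two sides: the three forming and breaking bonds have made 43% of their change in bond order on average, and this is a central transition state.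

Answer: a barrier of 100.2 kcal/mol in electronic energy at B3LYP-D3/TZVP in the gas phase (above the reactant as the data set optimised it on its own); a reaction energy of 32.0 kcal/mol in electronic energy at B3LYP-D3/TZVP in the gas phase (between the molecules of the two sides, each as the data set optimised it on its own).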